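Which bonds form and which break? `CN1C(=O)[CH:9]=[C:8]1C.[CH4:4]>>CN1C(=O)[CH2:9][C:8]1(C)[CH3:4]` is the first reaction. C9-H4 forms, C8-C4 forms, C4-H4 breaks, and C8-C9 drops to a single bond.

The ring partner, `CN1C(=O)[CH:9]=[C:8]1C`, is a cyclic amide with four atoms in the ring: the nitrogen, the carbonyl carbon, C9 and C8. The nitrogen carries a methyl group. C8 is bonded to the nitrogen and carries a methyl group of its own. C9 is bonded to the carbonyl carbon and carries one hydrogen. Between C8 and C9 the drawing shows a double bond. The other partner, `[CH4:4]`, is methane, with C4 its carbon and H4 the one of its four hydrogens that moves.

Methane is split across the ring double bond: its methyl group goes to C8 and H4 goes to C9. The product, `CN1C(=O)[CH2:9][C:8]1(C)[CH3:4]`, keeps the four-membered ring, the carbonyl group and the methyl group on nitrogen. New at the end are a C8 with two methyl groups and a C9 that is now a methylene group. The double bond in the ring is gone. The reacting atoms C9, H4, C4 and C8 form a ring of four at the saddle point.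

`C[NH:2][CH3:11].N/[N:1]=[CH:12]\O>>C[NH:2][CH:12](O)[N:1](N)[CH3:11]` is the second reaction. N2-C12 forms, C11-N1 forms, C11-N2 breaks, and C12-N1 drops to a single bond.

One partner, `C[NH:2][CH3:11]`, is dimethylamine: N2 carries one hydrogen and two methyl groups, and C11 is the carbon of the methyl group that moves. The other, `N/[N:1]=[CH:12]\O`, is an open chain of four heavy atoms. An amino group is bonded to N1, N1 is double-bonded to C12, and C12 carries a hydroxyl group and one hydrogen. The amine is split across the double bond between N1 and C12. N2, still holding its hydrogen and its other methyl group, goes to C12. The methyl group of C11 leaves N2 and goes to N1. In the product, `C[NH:2][CH:12](O)[N:1](N)[CH3:11]`, C12 has four single bonds: to N2, to N1, to the hydroxyl oxygen and to its hydrogen. N1 has three single bonds: to the amino nitrogen, to C12 and to C11. Every hydrogen stays on the atom that held it at the start. The reacting atoms N2, C12, N1 and C11 form a ring of four at the saddle point.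

Side by side, the two drawings share a plan. In each, a single bond of one molecule is laid open across a double bond of the partner, the two ends land on the two atoms of that double bond, and the double bond is drawn single afterwards. In each, a methyl group ends on an atom it was not bonded to at the start. In each, the left of the arrow shows eleven bonds to hydrogen. They also differ in much. The first reaction opens a carbon-hydrogen bond and adds it to a carbon-carbon double bond held in a ring. The second reaction opens a carbon-nitrogen bond and adds it to a carbon-nitrogen double bond in an open chain. The first reaction has one nitrogen and one oxygen, both in the amide. The second reaction has three nitrogens and a hydroxyl oxygen. The product of the first reaction is a ring with a carbonyl group. The product of the second reaction is an open chain whose central carbon carries an oxygen and two nitrogens.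

Read off the drawings, one or more of the bonds that form or break in the first reaction end at a hydrogen atom, in the second reaction none does; both start from two molecules and end as one.

All barriers here stand at ωB97M-V/def2-TZVP on geometries from B3LYP-D3(BJ)/def2-SVP in the gas phase; each barrier is counted from the separated molecules. Zero-point and thermal terms come from a frequency calculation at B3LYP-D3(BJ)/def2-SVP, at 298.15 K. For the first reaction, in kcal/mol: 69.3 in electronic energy, 67.3 with zero-point energy, 66.6 as an enthalpy, 76.2 as a free energy (harmonic, 1 atm), 74.5 as a free energy (low modes after Grimme, 1 M). For the second reaction, in kcal/mol: 73.1 in electronic energy, 73.1 with zero-point energy, 72.3 as an enthalpy, 85.4 as a free energy (harmonic, 1 atm), 83.6 as a free energy (low modes after Grimme, 1 M). Moving the standard state from 1 atm to 1 M lowers both free-energy barriers by 1.9 kcal/mol at 298.15 K (RT ln 24.46): in each reaction two molecules become one saddle point. The low modes' treatment after Grimme moves the first reaction's barrier by +0.2 and the second's by +0.1 kcal/mol in the last step, apart from the standard state.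

H4 travels from carbon C4 to carbon C9, and the first reaction's zero-point step, -2.0 kcal/mol, lies below the first tenth of the 275 reactions from two molecules, where a hydrogen goes from carbon to carbon: median -0.4, first and last tenth -1.3 and +0.4 kcal/mol. Among the four reacting atoms of the amine addition stand two nitrogens and two carbons; 0.0 kcal/mol is the second reaction's zero-point step; the 346 reactions from two molecules with no hydrogen among the atoms whose bonds form or break, whose changing bonds close a ring of four, have a median of +1.3, with the first tenth at +0.5 and the last at +2.3 kcal/mol: it lies below the first. Computed for the methane addition and the amine addition side by side, zero-point energy shifts the first reaction's barrier by -2.0 and the second reaction's by 0.0 kcal/mol; 2.0 kcal/mol lies between the two steps, and the lower one is the first reaction's. Count the bonds to hydrogen on the left of each arrow: the first reaction has eleven modes above 2,500 cm-1 in the two separate molecules and ten at the saddle point; the second has eleven and eleven; in both the first count equals the number of bonds to hydrogen atoms. C4-H4 is the bond to hydrogen that breaks, and in the calculation of the two zero-point steps the modes above 2,500 cm-1 give -4.6 in the first reaction and 0.0 kcal/mol in the second, 4.6 kcal/mol apart, the lower in the first reaction; all other modes together give +2.6 in the first and 0.0 kcal/mol in the second. For methane adding to the ring and dimethylamine adding to the carbon-nitrogen double bond, the zero-point step is the lower where a hydrogen is among the atoms whose bonds form or break, as in 72 of 100 pairs of this kind. The modes above 2,500 cm-1 are the stretches of the bonds to hydrogen; in the first reaction the hydrogen whose bond breaks has no such stretch at the saddle point, and that stretch's zero-point energy comes off the barrier. Between the methane addition and the methyl transfer, in electronic energy the second reaction's barrier is the higher by 3.8 kcal/mol, in free energy (low modes after Grimme, 1 M) by 9.1 kcal/mol: the gap has grown by 5.3 kcal/mol.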